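On seeing the two structures, the forecaster thought of a five-membered ring closing in a single event. The structures themselves say this much: partner A is `C=CC[N+:2](=[CH2:1])[O-:4]`, which bears C1, N2 and O4, and partner B is `[CH:5]#[C:6]COC`, which bears C5 and C6. In the labelled form the change is `C=CC[N+:2](=[CH2:1])[O-:4].COC[C:6]#[CH:5]>>C=CC[N:2]1[CH2:1][C:6](COC)=[CH:5][O:4]1`. Two new bonds are needed, C1-C6 and O4-C5, and the product `C=CCN1CC(COC)=CO1` carries them in a ring of five atoms as drawn.

How polar would such an addition be? The forecaster reasoned that the methoxymethyl group on C6 should neither push nor pull much electron density. It reasoned that the two new bonds should therefore form nearly evenly, with some unevenness left.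

Which of the two distances would be the longer at the saddle point? The forecaster argued that the substituent on C6 should keep C1 somewhat further off than O4 stays from C5. Both distances were expected to lie well above the final bond lengths.

Where on the path would the saddle point lie? The forecaster assumed that the ring closure should release energy, and it reasoned that the saddle point should then come before much of the ring has closed.

How high would the climb be? The forecaster judged that the triple bond should count as unactivated. It thought that joining the substituted carbon to C1 should be the less favourable sense of addition. The allyl group on nitrogen and the ether oxygen were expected to leave the intrinsic climb nearly untouched. From these thoughts the forecaster concluded that the barrier above the complex should be of middling height.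

Now the optimised saddle point, whose reacting atoms form a ring of five atoms. It has a single imaginary frequency of 412i cm-1, and the path runs in one stage.

What is the carbon-carbon distance there? The geometry shows C1-C6 measuring 2.19 Å at the transition state, against C1-C6 measuring 1.51 Å at the product end of the path. On this distance, the blind forecast of 2.22 Å for C1-C6 at the transition state came out 0.03 Å too long, which counts as a hit.

And the oxygen-carbon distance? The same structure has O4-C5 measuring 2.12 Å, against O4-C5 measuring 1.36 Å at the product end of the path. The blind forecast of 2.15 Å for O4-C5 at the transition state came out 0.03 Å too long, which counts as a hit.

How far have the bonds changed at that point? A word on the measures comes in here: bond orders are Wiberg bond orders in the IAO basis and charges are IAO charges, at B3LYP-D3(BJ)/def2-SVP. For the two new contacts, the bond order of C1-C6 at the transition state, 0.33, and that of O4-C5, 0.32, are about the same. The bonds already present in the two partners respond as well: the calculation finds a bond order of 1.40 for C1-N2 at the transition state, a bond order of 2.50 for C6-C5 and a bond order of 1.23 for N2-O4. Counted as progress, on average the two forming bonds stand at 31% of their change in bond order, and the structure has a synchronicity of 0.93 at the transition state. As to the position of the saddle point along the path, the blind forecast that the transition state would be early holds: the transition state is early.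

What does it cost to bring the partners into this shape? For the energies a convention is needed: barriers are counted from the complex of the two partners; unless something else is named they are given in electronic energy with zero-point energy, in the gas phase, at B3LYP-D3(BJ)/def2-TZVP//B3LYP-D3(BJ)/def2-SVP. Bending the three-atom unit of C1, N2 and O4 into place appears as an electronic distortion energy of partner A of 12.3 kcal/mol at B3LYP-D3(BJ)/def2-SVP in the gas phase. The triple-bond component contributes an electronic distortion energy of partner B of 9.7 kcal/mol at B3LYP-D3(BJ)/def2-SVP in the gas phase. Against these stands an electronic interaction energy of -16.5 kcal/mol between the two distorted partners at the transition state at B3LYP-D3(BJ)/def2-SVP in the gas phase.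

Where does the path end? The ring closure comes with a reaction energy of -35.5 kcal/mol in electronic energy with zero-point energy between the minima at the two ends of the path at B3LYP-D3(BJ)/def2-TZVP//B3LYP-D3(BJ)/def2-SVP in the gas phase.

How high, finally, is the climb? The computed profile has a barrier of 17.6 kcal/mol in electronic energy with zero-point energy above the complex of the two partners at B3LYP-D3(BJ)/def2-TZVP//B3LYP-D3(BJ)/def2-SVP in the gas phase. Concerning that height, the blind forecast of 15.5 kcal/mol for the barrier in electronic energy with zero-point energy above the complex of the two partners at B3LYP-D3(BJ)/def2-TZVP//B3LYP-D3(BJ)/def2-SVP in the gas phase came out 2.1 kcal/mol too low.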